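Reading the drawing: `N[CH2:5][CH:8](O)[CH2:3][O:1]O>>N[CH2:5][CH2:3][CH:8](O)[O:1]O`. C5 carries the amino group. C8 carries the hydroxyl group and sits between C5 and C3. C3 carries O1, the oxygen of the hydroperoxy group that is bonded to carbon. On the right of the arrow, C5 is bonded to C3 and O1 is bonded to C8, and the amino and hydroxyl groups stay on their own carbons. So C3-C5 forms, C8-O1 forms, C8-C5 breaks and C3-O1 breaks: two bonds form, two break, and the reacting atoms make a ring of four atoms at the transition state.

The forecaster pictured an exchange of two groups across a carbon-carbon bond. The forecaster reasoned that poor orbital overlap in so tight an array would make the exchange costly. The forecaster thought that O1 would leave C3 readily, mistaking hydroperoxide, a poor leaving group, for a good one. It expected C5 to slide over to C3 once C3 was left electron poor, and it expected C3-C5 to form ahead of C8-O1. The forecaster argued that the hydroxyl group would stabilise the deficiency on C8 and let C8-O1 close late. The forecaster judged reactant and product to be roughly balanced in stability, which should place the transition state near the middle of the path. The forecaster inferred that a sequence of oxygen loss with carbon migration, then oxygen recapture, would give a path in two stages.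

Conventions for these notes: energies are given in electronic energy at B3LYP-D3(BJ)/def2-SVP in the gas phase, unless something else is named, and a barrier is counted from the minimum at the reactant end of the path. Also, by bond order is meant the Wiberg bond order in the IAO basis, by charge the IAO charge.

On the way up in the calculation, watch C8-C5 and C3-O1: at 24% of the stretch of the path in which the bonds change the electronic energy at B3LYP-D3(BJ)/def2-SVP in the gas phase is 70.8 kcal/mol above the minimum at the reactant end of the path, with C3-C5 at 2.38 Å (bond order 0.09), C8-O1 at 2.44 Å (0.03), C8-C5 at 2.08 Å (0.61), C3-O1 at 1.88 Å (0.64).

Where does the transition state lie? The transition state lies at 45% of the stretch of the path in which the bonds change. The blind forecast that the transition state would be central holds: the four forming and breaking bonds have made 49% of their change in bond order at the transition state, on average: by that measure (under 40% early, over 60% late) it is central; where it lies on the way, in per cent of the stretch, is another measure.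

How high is the transition state? The calculation gives a 98.2 kcal/mol barrier in electronic energy above the minimum at the reactant end of the path at ωB97M-V/def2-TZVP//B3LYP-D3(BJ)/def2-SVP in the gas phase. Next to it stands a 92.1 kcal/mol barrier in electronic energy above the minimum at the reactant end of the path at B3LYP-D3(BJ)/def2-SVP in the gas phase. The blind forecast of 55.0 kcal/mol for the barrier in electronic energy above the minimum at the reactant end of the path at B3LYP-D3(BJ)/def2-SVP in the gas phase was 37.1 kcal/mol too low.

Do the bonds change together or one after the other? Along the path C3-O1 changes before C3-C5. For the numbers on these two bonds, C3-O1 reaches half of its change at 33% of the stretch of the path in which the bonds change, and C3-C5 reaches half of its change at 53% of that stretch. Now the pair of forming bonds. The blind forecast that C3-C5 would change before C8-O1 along the path has the numbers leaning in its favour: they put C3-C5 ahead, though not by enough on every measure for a firm call. As for the shape of the whole event, the forecast that the path would run in two stages does not hold: along the path the bonds change in one stage.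

On the way down, C3-C5 and C8-O1 are the bonds to read: at 74% of the stretch of the path in which the bonds change the electronic energy at B3LYP-D3(BJ)/def2-SVP in the gas phase is 55.5 kcal/mol above the minimum at the reactant end of the path, with C3-C5 at 1.81 Å (bond order 0.83), C8-O1 at 2.07 Å (0.54), C8-C5 at 2.45 Å (0.03), C3-O1 at 2.41 Å (0.02).

At 74% of that stretch the path is not yet at its end: the energy there lies 59.6 kcal/mol above the minimum at the product end of the path. The step has a reaction energy in electronic energy between the minima at the two ends of the path at B3LYP-D3(BJ)/def2-SVP in the gas phase that comes to -4.1 kcal/mol. At this level the step is more downhill than the rough balance in stability that the forecaster expected.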